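Five atoms make up the ring in which the bonds change, three from one molecule and two from the other: `CC(C)/[CH:9]=[S+:7]/[O-:8].CCCC[C:4]#[CH:6]>>CCCC[C:4]1=[CH:6][O:8][S:7][C@H:9]1C(C)C`. In the three-atom partner, C9 is double-bonded to S7 and S7 carries O8, with a formal plus charge on S7 and a formal minus charge on O8. C9 bears one hydrogen and an isopropyl group. The two-atom partner is a straight six-carbon chain with a triple bond at its end: C4 bears the butyl chain, and C6, the terminal carbon, bears one hydrogen. Two bonds form. C9 attaches to the substituted alkyne carbon in the new bond C9-C4, and O8 attaches to the terminal carbon in the new bond O8-C6. On the sulfur side, C9-S7 drops to a single bond, and on the other partner the triple bond C4-C6 becomes a double bond. The product is a five-membered ring with S7 and O8 bonded to each other, both now uncharged, and C9 is a stereocentre of one drawn configuration.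

36 reactions that we have computed ourselves make up a card (the numbers of one class's reactions, counted together) of this reaction's class: each is, as drawn, a 1,3-dipolar cycloaddition of a sulfine (a thiocarbonyl oxide) to an alkyne; they all pair a thiocarbonyl S-oxide with a terminal alkyne; the card takes, of each reaction, the path that bonds the substituted carbon of the alkyne to the carbon end of the dipole. The setting: electronic energy, ωB97M-V/def2-TZVP//B3LYP-D3(BJ)/def2-SVP, the gas phase; a barrier is measured from the separated molecules. The card's barriers have a median of 22.4 kcal/mol; eight of ten lie between 17.3 kcal/mol and 25.4 kcal/mol. On its own members, one left out at a time, the card's estimate errs by 3.2 kcal/mol on the mean and stays within two kcal/mol for 31% of them. The estimate for this reaction is 21.8 kcal/mol: the median of the members beside it. 23.5 kcal/mol is the barrier from this reaction's own calculation. Among the card's barriers this one lies inside the span that holds eight of ten. The estimate is 1.7 kcal/mol too low; this miss is smaller than the card's mean error, 3.2 kcal/mol. At the saddle point, for C9-C4 eight of ten of the card's reactions have 2.26 Å to 2.40 Å, the card estimates 2.32 Å, and the calculation gives 2.26 Å; for O8-C6 eight of ten of the card's reactions have 1.99 Å to 2.11 Å, the card estimates 2.05 Å, and the calculation gives 2.11 Å.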